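For `O=[C:3]1[CH2:4][C@H:5](C(F)(F)F)[CH2:8]1>>O=[C:3]=[CH2:4].FC(F)(F)[CH:5]=[CH2:8]`, the bonds that have to be broken are C4-C5 and C8-C3.

The step drawn here, read from left to right, is a [2+2] cycloreversion of a cyclobutanone to a ketene and an alkene.

The reactant `O=[C:3]1[CH2:4][CH:5](C(F)(F)F)[CH2:8]1` has a ring of four carbons: C3, C4, C5 and C8. C3 is the carbonyl carbon, joined to C4 and C8, both methylene carbons. C5 lies across the ring from C3, between C4 and C8, and carries one hydrogen and the trifluoromethyl group. The two breaks cut the ring into two pairs of atoms, C3 with C4 and C5 with C8. In the ketene `[CH2:4]=[C:3]=O`, C4-C3 rises to a double bond, which leaves C3 with double bonds to oxygen and to C4, and C4 a methylene end. In the alkene `[CH2:8]=[CH:5]C(F)(F)F`, C5-C8 rises to a double bond, with the trifluoromethyl group on C5 and C8 a methylene end.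

Barriers from the reactant at its lowest located minimum, in electronic energy, in the gas phase, on geometries optimised at B3LYP-D3(BJ)/def2-SVP.

-3.4 kcal/mol: by so much this step's barrier moves from B3LYP-D3(BJ)/def2-SVP, 57.7 kcal/mol, to B3LYP-D3(BJ)/def2-TZVP, 54.3 kcal/mol.

That move has a median of -3.5 kcal/mol in its class (44 steps computed alike) and runs from -4.3 kcal/mol to -3.1 kcal/mol in eight of ten: this step lies inside that span.

For a next step computed alike expect the barrier at B3LYP-D3(BJ)/def2-TZVP within 0.8 kcal/mol of its barrier at B3LYP-D3(BJ)/def2-SVP plus the class's median: in the class itself that held for eight of ten or more of the steps.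

For this step the sum of 57.7 kcal/mol and the median is 54.2 kcal/mol; the barrier at B3LYP-D3(BJ)/def2-TZVP is 54.3 kcal/mol, 0.1 kcal/mol away, within the allowance; without the median the distance is 3.4 kcal/mol.

This step is one of the 44 steps counted.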